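What sits at the reacting atoms can be read off the drawn reaction, `O=[C:5]1[O:7][C@@H:9]2[CH:6]=[CH:3][C@@:10]1(C(F)(F)F)[CH:8]=[C:11]2c1ccco1>>O=[C:5]=[O:7].FC(F)(F)[c:10]1[cH:3][cH:6][cH:9][c:11](-c2ccco2)[cH:8]1`. The step drawn here, read from left to right, is a retro-Diels-Alder loss of carbon dioxide from the bicyclic adduct of a 2-pyrone and an alkyne. C10 bears the trifluoromethyl group and is bonded to the carbonyl carbon C5, to C3 and to C8. C9 bears one hydrogen and is bonded to the ring oxygen O7, to C6 and to C11. Next door to C9, C11 carries a furan ring, attached through the furan carbon beside the furan oxygen. C3, C6 and C8 each carry one hydrogen. C10 and C9 are the two bridgeheads of the reactant, joined by three bridges of two atoms each: C5 with O7, C3 with C6, and C8 with C11. The last two bridges are carbon-carbon double bonds as drawn. Two bonds break: C10-C5 and C9-O7. The piece that leaves is C5 with its two oxygens, and O7-C5 rises to a double bond in carbon dioxide. The other product is a benzene ring made of the six remaining ring carbons, with the trifluoromethyl group and the furan ring meta to each other and C8 between them. C10-C3, C10-C8, C6-C9 and C9-C11 are drawn single on the left and are ring bonds of the benzene on the right. C3-C6 and C8-C11 are likewise ring bonds of the benzene on the right. One level serves throughout, B3LYP-D3(BJ)/def2-SVP, and the energies are electronic; as its zero a barrier has the reactant at its lowest located minimum; no structure was relaxed in a solvent model: each such model acts on the gas-phase geometries as they are. This step's barrier is 15.7 kcal/mol in the gas phase and 14.9 kcal/mol in a conductor-like polarizable continuum model of acetonitrile: the change of medium shifts the barrier by -0.8 kcal/mol. In the class as counted, 367 steps, this change of medium moves the barrier by -1.0 kcal/mol in the median; -1.8 kcal/mol to -0.2 kcal/mol covers eight of ten steps; this step belongs to those counted and lies within that span. With a further step of the class in view, take 1.0 kcal/mol off the value in the gas phase, and the result estimates that step's barrier in the conductor-like model of acetonitrile, plus or minus 0.8 kcal/mol, the span's greatest distance from the median; that margin is on the change of medium alone; more than half of the median shift is margin here (0.8 kcal/mol of 1.0 kcal/mol): the direction carries to a further step, the size much less so. Taking this step as the case, 15.7 kcal/mol less 1.0 kcal/mol is 14.7 kcal/mol; the barrier computed in the conductor-like model of acetonitrile is 14.9 kcal/mol; the two lie 0.2 kcal/mol apart, inside the margin; with nothing taken off the gap would be 0.8 kcal/mol.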